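Student: What happens when these two molecules meet, `COC(=O)[CH:3]=[N+:2]=[N-:9].c1cc(C[C:5]#[CH:8])co1>>COC(=O)[C@@H:3]1[N:2]=[N:9][CH:8]=[C:5]1Cc1ccoc1`, and how much of that can one work out from the structures alone?

Tutor: Let us go slowly and start from the drawing, as the forecaster did. The forecaster reasoned that the terminal carbon C3 and the terminal nitrogen N9 would close onto C5 and C8 in a single pass.

The step drawn here, read from left to right, is a 1,3-dipolar cycloaddition of a diazo compound to an alkyne.

Partner A is `COC(=O)[CH:3]=[N+:2]=[N-:9]`, which bears N2, C3 and N9, and partner B is `[CH:8]#[C:5]Cc1ccoc1`, which bears C5 and C8.

Now read the drawing with care. C3 carries the ester group and one hydrogen. C5 carries the methylene link to the furan ring, and C8 carries a hydrogen. Two bonds form, C3-C5 and N9-C8, and none of the drawn bonds breaks. The product has a five-membered ring. As drawn, that ring holds a double bond between N2 and N9 and another between C5 and C8, and the ester group stays on C3.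

Now follow the forecaster's reasoning from there. The forecaster reasoned that two new bonds and no broken one would make the step strongly exothermic, and that the transition state would be central. The forecaster argued that the ester group on C3 would draw electron density from partner A and lower both of its frontier orbitals. It reasoned that the tether to the furan ring would leave partner B close to neutral. The main orbital pairing should then join the filled orbital of partner A to the empty orbital of partner B. The forecaster assumed that the largest lobe of that filled orbital would sit on C3. The forecaster inferred that C3-C5 would be the more advanced of the two new bonds, and that N9-C8 would trail it and stay the longer one. For the energy, the forecaster reasoned that bending the linear alkyne and tilting the dipole would cost appreciable energy. It also thought that partner B would offer no strong electronic pull. Those costs should fix the height of the barrier above the complex of the two partners.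

Now let us leave the drawing and turn to the optimised structures. The path has a single stage. Take the two new bonds one at a time, beginning with the one that joins two carbons. For this bond the optimised structures have C3-C5 at 1.50 Å at the product end of the path and C3-C5 at 2.24 Å at the transition state. The forecast of 2.25 Å for C3-C5 turned out 0.01 Å too long, which counts as a hit.

For the bond from nitrogen to carbon, the same structures have N9-C8 at 1.42 Å at the product end of the path and N9-C8 at 2.21 Å at the transition state. The forecast of 2.40 Å for N9-C8 turned out 0.19 Å too long.

How far have the bonds come at the saddle point? Bond orders are Wiberg bond orders in the IAO basis and charges are IAO charges, at B3LYP-D3(BJ)/def2-SVP. The bond order of C3-C5 at the transition state, 0.31, and that of N9-C8, 0.31, are about the same. Inside the old framework of the partners, the calculation has C3-N2 with a bond order of 1.25 at the transition state, C5-C8 with a bond order of 2.53 and N2-N9 with a bond order of 2.30. C3-C5 stands at 31% of its change in bond order, and N9-C8 stands at 28% of its change in bond order. The two forming bonds have made 29% of their change in bond order on average. The blind forecast that the transition state would be central does not hold: this is an early transition state.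

Energy is the last question, so we need its terms. Energies are given in enthalpy at ωB97M-V/def2-TZVP//B3LYP-D3(BJ)/def2-SVP in the gas phase and a barrier is counted from the complex of the two partners, unless something else is named. Start with the price of reaching the saddle-point shape. The electronic distortion energy of partner A at B3LYP-D3(BJ)/def2-SVP in the gas phase, 21.9 kcal/mol, is larger than that of partner B, 11.7 kcal/mol. Against that price stands an electronic interaction energy of -20.1 kcal/mol between the two distorted partners at the transition state at B3LYP-D3(BJ)/def2-SVP in the gas phase. For the step as a whole, the calculation has a reaction energy of -39.3 kcal/mol between the minima at the two ends of the path, in enthalpy at ωB97M-V/def2-TZVP//B3LYP-D3(BJ)/def2-SVP in the gas phase.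

That leaves the height of the climb itself. With the saddle point and the minima on both sides kept as optimised at B3LYP-D3(BJ)/def2-SVP, the barrier in enthalpy above the complex of the two partners in the gas phase comes to 22.1 kcal/mol at B3LYP-D3(BJ)/def2-SVP, 20.5 kcal/mol at B3LYP-D3(BJ)/6-31G(d), 25.4 kcal/mol at M06-2X/6-311+G(d,p), 21.1 kcal/mol at PBE0-D3(BJ)/def2-SVP and 24.9 kcal/mol at ωB97M-V/def2-TZVP. The blind forecast of 22.5 kcal/mol for the barrier in enthalpy above the complex of the two partners at ωB97M-V/def2-TZVP//B3LYP-D3(BJ)/def2-SVP in the gas phase turned out 2.4 kcal/mol too low.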